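The forecaster had the drawn structures, the list of bonds that change, the method and the question asked. It had no geometry, no energy and no orbital picture from any calculation. What stands on the page is this: partner A is `[CH2:9]=[CH:5][C:4](=[CH2:6])Cl`, which bears C4, C5, C6 and C9, and partner B is `O=C1[CH:7]=[CH:1]C(=O)C(F)=C1`, which bears C1 and C7. The whole reaction, with labels, is `Cl[C:4]([CH:5]=[CH2:9])=[CH2:6].O=C1C=C(F)C(=O)[CH:1]=[CH:7]1>>O=C1C=C(F)C(=O)[C@@H:1]2[CH2:6][C:4](Cl)=[CH:5][CH2:9][C@H:7]12`.

Reading the drawing is simple enough. Partner A is a four-carbon chain, C6, C4, C5 and C9, with chlorine on C4. Partner B is a six-membered ring with two carbonyl groups and a fluorine on the double bond that takes no part. C9-C7 forms and C6-C1 forms, so a new six-membered ring is closed onto the old one. C5-C4 rises to a double bond. C9-C5 drops to a single bond, C4-C6 drops to a single bond, and C7-C1 drops to a single bond. The path studied is the exo one.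

The forecaster reasoned that the two carbonyl groups of the ring compound, helped by the fluorine, would make it a very willing partner in this kind of addition. It reasoned that counting from two free molecules should add a heavy penalty to the free energy, and it expected the exo approach to add something on top. From these points it guessed its barrier. For the geometry, the forecaster thought that chlorine on C4 would make the neighbouring end C6 the more reactive end of the chain. The forecaster assumed that the remote fluorine would do next to nothing to tell C1 from C7. It therefore expected C6-C1 to be the shorter of the two new bonds at the saddle point and C9-C7 the longer. The forecaster judged that the transition state would be central.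

Now to the optimised saddle point, whose reacting atoms form a ring of six atoms. The optimised structure has a C9-C7 distance of 2.27 Å at the transition state. The forecast of 2.35 Å for C9-C7 is 0.08 Å longer than the calculated value and counts as a hit. For the other new contact the structure shows a C6-C1 distance of 2.25 Å. On this second contact, the forecast of 2.15 Å for C6-C1 is 0.10 Å shorter than the calculated value and counts as a hit. Once the ring is closed, the two bonds settle at a C9-C7 distance of 1.54 Å at the product end of the path and a C6-C1 distance of 1.53 Å.

The course of the path can also be followed in the bond orders; by bond order is meant the Wiberg bond order in the IAO basis, by charge the IAO charge, at B3LYP-D3(BJ)/def2-SVP. Along the whole way, the path runs in one stage, and along the path C6-C1 and C9-C7 change together. For the two new bonds side by side, the bond order of C9-C7 at the transition state, 0.33, and that of C6-C1, 0.34, are about the same. The old double bonds of partner A are found with a C9-C5 bond order of 1.52 at the transition state and a C4-C6 bond order of 1.47, while the bond between them has a C5-C4 bond order of 1.34. The reacting double bond of partner B stands at a C7-C1 bond order of 1.42. Electron density has moved as well: partner A has given up 0.15 e of charge at the transition state.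

How far along is the saddle point, then? By the count of bond orders, on average the two forming bonds stand at 34% of their change in bond order at the transition state. Regarding its place on the path, the blind forecast that the transition state would be central does not hold: the saddle point is early.

That leaves the energies, and a word on how they are counted: what follows is free energy (low modes after Grimme, 1 atm) at ωB97M-V/def2-TZVP on geometries from B3LYP-D3(BJ)/def2-SVP in the gas phase wherever nothing else is named, with each barrier counted from the separated molecules. The ring closure as a whole comes with a reaction energy in free energy (low modes after Grimme, 1 atm) between the separate, relaxed molecules of the two sides at ωB97M-V/def2-TZVP//B3LYP-D3(BJ)/def2-SVP in the gas phase that comes to -26.4 kcal/mol. To get over the saddle point, the two molecules face a barrier of 31.7 kcal/mol in free energy (low modes after Grimme, 1 atm) above the separated molecules at ωB97M-V/def2-TZVP//B3LYP-D3(BJ)/def2-SVP in the gas phase. For this height, the blind forecast of 23.0 kcal/mol for the barrier in free energy (low modes after Grimme, 1 atm) above the separated molecules at ωB97M-V/def2-TZVP//B3LYP-D3(BJ)/def2-SVP in the gas phase lies 8.7 kcal/mol under the calculated value.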